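What could the forecaster see, and what could it not? It had the step as drawn, `CC(C)[C:3]#[N+:2][O-:8].CS[C:4]#[C:7]C>>CS[c:4]1[c:3](C(C)C)[n:2][o:8][c:7]1C`, along with the level and the medium. It had no computed energy, length or charge.

As drawn, from left to right, this step is a 1,3-dipolar cycloaddition of a nitrile oxide to an alkyne.

Partner A is `CC(C)[C:3]#[N+:2][O-:8]`, which bears N2, C3 and O8, and partner B is `C[C:7]#[C:4]SC`, which bears C4 and C7.

What does the drawing itself settle? C3 carries the isopropyl group and is triple-bonded to N2, which is joined to O8. C4 carries the methylthio group, C7 carries a methyl group, and the two share a triple bond. C3-C4 and O8-C7 are the two bonds that form, and the ring they close has five atoms: N2, C3, C4, C7 and O8.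

From there, the forecaster had to reason toward a height and a shape. The forecaster reasoned that the methylthio group would polarize the alkyne and leave C7 the electron-rich end. It thought the electrophilic carbon C3 would meet a mismatched partner in C4, and that this pairing would cost energy. It reasoned that the isopropyl and methylthio groups would end up adjacent and push the barrier up. It assumed that the linear alkyne would have to bend at some further cost. The forecaster inferred its figure for the barrier from these points.

The forecaster reasoned that C3-C4 should be the shorter contact at the saddle point and O8-C7 the longer one, since the dipole carbon should be the reactive terminus and sulfur on C4 should help that bond along. The forecaster expected both distances to stay long against the final ring bonds and the alkyne to be only partly bent, and it concluded that the transition state would be early.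

What has to be fixed before any height means anything? The zero and the method do: unless something else is named, barriers are counted from the complex of the two partners and given in electronic energy, in the gas phase, at ωB97M-V/def2-TZVP//B3LYP-D3(BJ)/def2-SVP. With that settled, how high is the saddle point? The calculation gives a barrier of 18.3 kcal/mol above the complex of the two partners, in electronic energy at ωB97M-V/def2-TZVP//B3LYP-D3(BJ)/def2-SVP in the gas phase. The blind forecast of 16.0 kcal/mol for the barrier in electronic energy above the complex of the two partners at ωB97M-V/def2-TZVP//B3LYP-D3(BJ)/def2-SVP in the gas phase was 2.3 kcal/mol too low.

And what lies at the far end of the path? The step comes with a reaction energy that comes to -79.8 kcal/mol between the minima at the two ends of the path, in electronic energy at ωB97M-V/def2-TZVP//B3LYP-D3(BJ)/def2-SVP in the gas phase.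

Next, the geometry: where do the two reacting pairs of atoms stand at the top of the path? The optimised structure has C3-C4 at 2.27 Å at the transition state. The forecast of 2.15 Å for C3-C4 was 0.12 Å too short, which counts as a hit. The other new contact stands as O8-C7 at 2.30 Å. The forecast of 2.45 Å for O8-C7 was 0.15 Å too long, which counts as a hit.

A distance means little without its end point, so what do these contacts become? The finished ring has C3-C4 at 1.44 Å at the product end of the path and O8-C7 at 1.34 Å.

The remaining question needs a measure of bonding, and the charges are IAO charges and the bond orders are of Wiberg's kind, in the IAO basis, at B3LYP-D3(BJ)/def2-SVP. How much bond is there at the saddle point? The structure there has C3-C4 with a bond order of 0.25 at the transition state and O8-C7 with a bond order of 0.20. And how much of the journey does that represent? C3-C4 has covered 21% of the way to its product bond order, and O8-C7 has covered 17% of the way to its product bond order. The two forming bonds have made 19% of their change in bond order on average. The blind forecast that the transition state would be early holds: the saddle point is early.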